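`C[C:2]1(C)[S:1][CH:8]=[CH:6][CH:4]=[C:3]1c1cccc([N+](=O)[O-])c1`

Bonds to sort out, by label: S1-C2, S1-C8, C2-C3, C3-C4, C4-C6 and C6-C8, in `C[C:2]1(C)[S:1][CH:8]=[CH:6][CH:4]=[C:3]1c1cccc([N+](=O)[O-])c1>>C[C:2](C)=[C:3](c1cccc([N+](=O)[O-])c1)/[CH:4]=[CH:6]\[CH:8]=[S:1]`. The step drawn here, read from left to right, is a six-electron ring opening of a 2H-thiopyran, in which the bond from sulfur to the saturated ring carbon breaks, to an open-chain thiocarbonyl compound with a cis middle double bond.

The reactant is a six-membered ring of one sulfur and five carbons, running S1, C2, C3, C4, C6, C8 and back to S1. C2 is the saturated ring carbon: it carries two methyl groups and has S1 and C3 as its ring neighbours. C3 carries the aryl group, a phenyl ring with a nitro group meta to the bond to C3. C4, C6 and C8 each carry one hydrogen. As drawn, the ring's two double bonds are C3-C4 and C6-C8, and S1 has single bonds to C2 and C8. Nothing has to be made between atoms that start apart. S1-C2 breaks, and that is the one link lost. S1-C8 rises to a double bond, C2-C3 rises to a double bond, and C4-C6 rises to a double bond. C3-C4 drops to a single bond, and C6-C8 drops to a single bond. New in the product are its two ends: at one, S1 is a terminal sulfur bonded to C8 alone; at the other, C2 with its two methyl groups is doubly bonded to the aryl-bearing C3.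

The geometries come from B3LYP-D3(BJ)/def2-SVP; the barriers, electronic energies in the gas phase, count from the reactant at its lowest located minimum. This step's barrier is 22.7 kcal/mol at B3LYP-D3(BJ)/def2-SVP and 30.6 kcal/mol at ωB97M-V/def2-TZVP: it moves by +7.9 kcal/mol. Eight of ten of the 290 steps of its class computed alike show a move between +7.2 kcal/mol and +8.5 kcal/mol, with a median of +8.0 kcal/mol: this step lies inside that span. For a next step of this class computed alike, add the class's median to its barrier at B3LYP-D3(BJ)/def2-SVP and allow 0.8 kcal/mol either way for the barrier at ωB97M-V/def2-TZVP: in the class itself that held for eight of ten or more of the steps. With no median added, this step's two barriers, 22.7 kcal/mol and 30.6 kcal/mol, are 7.9 kcal/mol apart; the sum with the median, 30.7 kcal/mol, is 0.1 kcal/mol off, within the allowance. This step is one of the 290 steps counted.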